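`C/[N:2]=[CH:4]\[C:5](O)=[CH2:9].[H][H]`

I start with what is drawn. N2 carries a methyl group and a double bond to C4. C4 carries one hydrogen and sits next to C5. C5 carries a hydroxyl group and a double bond to the methylene end, C9. I have a chain of four heavy atoms, N2, C4, C5 and C9, with a double bond at each end. The other partner is plain dihydrogen, Ha bonded to Hb. The step as drawn is `C/[N:2]=[CH:4]\[C:5](O)=[CH2:9].[H][H]>>C[NH:2]/[CH:4]=[C:5](/O)[CH3:9]`.

I read the changes off it. Two bonds form: C9-Hb and N2-Ha. One breaks: Ha-Hb. N2-C4 drops to a single bond. C5-C4 rises to a double bond. C9-C5 drops to a single bond. The reacting atoms form a ring of six atoms at the transition state.

What should happen? The forecaster pictured a single cyclic transition state with all three bonds to hydrogen changing in one continuous stage. The forecaster reasoned that the strong, nonpolar Ha-Hb bond would make the transfer costly. It reasoned that the imine nitrogen and the hydroxyl group on C5 would ease that cost somewhat. The forecaster expected Ha-Hb to change before N2-Ha, because the dihydrogen would have to polarize before either new bond had real strength. The transition state should sit near the middle of the path.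

Now I follow the path from the reactant end. I need my conventions fixed. Barriers are counted from the complex of the two partners; unless something else is named they are given in electronic energy, in the gas phase, at B3LYP-D3(BJ)/def2-SVP. By bond order is meant the Wiberg bond order in the IAO basis.

I keep my eye on C9-Hb, N2-Ha and Ha-Hb. At 49% of the stretch of the path in which the bonds change the electronic energy at B3LYP-D3(BJ)/def2-SVP in the gas phase is 38.5 kcal/mol above the complex of the two partners, with C9-Hb at 1.68 Å (bond order 0.30), N2-Ha at 1.57 Å (0.28), Ha-Hb at 0.90 Å (0.62).

Where does the transition state lie? The transition state lies at 53% of the stretch of the path in which the bonds change. The blind forecast that the transition state would be central does not hold: judged by how far the bond changes have come, the transition state is early.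

How high is it? The calculation arrives at a barrier in electronic energy above the complex of the two partners at B3LYP-D3(BJ)/def2-SVP in the gas phase that comes to 38.6 kcal/mol. Beside it stands a barrier in electronic energy above the complex of the two partners at ωB97M-V/def2-TZVP//B3LYP-D3(BJ)/def2-SVP in the gas phase that comes to 44.1 kcal/mol. As for the height, the blind forecast of 40.0 kcal/mol for the barrier in electronic energy above the complex of the two partners at B3LYP-D3(BJ)/def2-SVP in the gas phase came out 1.4 kcal/mol too high, which counts as a hit.

Do the bonds change together or one after the other? The blind forecast that Ha-Hb would change before N2-Ha along the path does not hold: along the path Ha-Hb and N2-Ha change together. Along the path C9-Hb and N2-Ha change together. The blind forecast that the path would run in one stage holds: along the path the bonds change in one stage.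

Next I read Ha-Hb, C9-Hb and N2-Ha again. At 76% of the stretch of the path in which the bonds change the electronic energy at B3LYP-D3(BJ)/def2-SVP in the gas phase is 26.8 kcal/mol above the complex of the two partners, with C9-Hb at 1.42 Å (bond order 0.69), N2-Ha at 1.30 Å (0.66), Ha-Hb at 1.19 Å (0.22). I note that at 76% of that stretch the path is not yet at its end: the energy there lies 59.8 kcal/mol above the minimum at the product end of the path. The calculation gives a reaction energy of -33.0 kcal/mol in electronic energy between the minima at the two ends of the path at B3LYP-D3(BJ)/def2-SVP in the gas phase.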